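Start with the drawing, `CC(C)(C)/[N:7]=[CH:6]/[N:5](C)[C:2](C)=O>>CC(C)(C)[N:7]([C:2](C)=O)/[CH:6]=[N:5]/C`: N5 carries a methyl group and an acetyl group, whose carbonyl carbon is C2, and N7 carries a tert-butyl group. As drawn, from left to right, this step is a 1,3-shift of an acyl group between the two nitrogens of an amidine. In the reactant, C6 bears a single hydrogen and links the two nitrogens, with a single bond to N5 and a double bond to N7. N5 has three carbon neighbours and no hydrogen: C2, C6 and the methyl carbon. N7 has two carbon neighbours: C6 and the central carbon of the tert-butyl group. Besides its bond to N5, C2 holds a methyl group and a doubly bonded oxygen. C2-N5 breaks and C2-N7 forms, so C2 passes from N5 to N7. N5-C6 rises to a double bond, and C6-N7 drops to a single bond. The product is an isomer of the reactant and again an amidine, now with an acetyl group and a tert-butyl group on the same nitrogen, N7. Every structure stays as optimised in the gas phase; a solvent model changes the energy alone; every barrier here is an electronic energy at B3LYP-D3(BJ)/def2-SVP; the zero of every barrier is the reactant at its lowest located minimum. From the gas phase to a conductor-like polarizable continuum model of acetonitrile this step's barrier goes from 38.7 kcal/mol to 36.8 kcal/mol, and the shift is -1.9 kcal/mol. With 86 steps of this class counted, the same change of medium shifts the barrier by -2.1 kcal/mol in the median, and by -3.8 kcal/mol to -0.8 kcal/mol in eight of ten; this step belongs to those counted and lies within that span. Should a further step of the class come up, the barrier in the gas phase less 2.1 kcal/mol serves as the estimate of the one in the conductor-like model of acetonitrile; that estimate has a margin of 1.7 kcal/mol, the span's greatest distance from the median; the margin takes up the spread of the shift: how near a continuum model comes to a real solvent is another matter; at 1.7 kcal/mol the margin is over half of the median's 2.1 kcal/mol: the rule says which way the barrier shifts rather than how far. This step's barrier by the rule is 38.7 kcal/mol less 2.1 kcal/mol, which is 36.6 kcal/mol, and the calculation in the conductor-like model of acetonitrile has 36.8 kcal/mol, so that 0.2 kcal/mol lies between the two, inside the margin; had nothing been taken off, 1.9 kcal/mol would lie between the two.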